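Here is the shape I promised to walk you through: `c1c2cc(ccc2ccc1)[O:3][C@@H:8]1[O:4][CH2:6][C@H:1]([C@H:7]([OH:2])[C@H:10]1[F:5])[OH:9]`. Start at the naphthalene end. Its oxygen O3 links across to C8, the ring carbon that also carries the ring oxygen O4. Walking on from O4 we reach the methylene C6, then C1 with hydroxyl O9, C7 with hydroxyl O2, and C10 with fluorine F5, which joins back to C8. Each ring carbon other than C6 bears a substituent, while C6 holds only hydrogens. The ring atoms C10-C8-O4-C6-C1-C7 are the moving part, and the naphthalene rides along on O3. The step is a tetrahydropyran ring passing out of its chair. F5 on C10 is equatorial, O3 on C8 is equatorial, O9 on C1 is equatorial and O2 on C7 is equatorial in the starting chair. The source of the energies and coordinates is OrbMol v2 (a neural network potential).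

The forecaster started from the chair, saw no axial crowding to relieve, and judged that leaving it would cost real strain. It noted that C6 was a plain methylene beside O4, took this pentose-type ring to be somewhat more flexible than a hexose ring, and trimmed its estimate a little. On the climb it pictured a half-chair or envelope, with torsions around C10-C7, C7-C1 and C1-C6 forced toward eclipsing, and it added a charge for the polar neighbours F5, O2 and O9, while the short bonds around O4 gave part of the cost back. For the end point it reasoned that the chair held only weak, strained contacts between O2 and O9 and between O2 and F5, and that a twist-boat could bring these groups to better hydrogen-bonding angles and recover some energy. It also thought that O3 would stay roughly pseudo-equatorial or turn isoclinal, keeping the favourable interaction between the ring oxygen lone pair and the antibonding orbital of the carbon-oxygen bond at C8 (a mistaken premise, since that interaction is strong for an axial O3 and largely absent in the starting chair), and that F5 would keep its gauche relation to O3. The naphthyl group, sitting far away, seemed to it of little account. All this placed the end form above the chair, though by less than a bare ring would pay.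

Now to what the calculation found. A chair stands at the start and a boat-like form at the end. In the chair the total pucker of the ring is 0.58 Å, at the saddle point 0.55 Å, in the boat-like form 0.74 Å. Gas-phase electronic energy is meant, measured from the starting minimum. The climb out of the chair takes a 7.3 kcal/mol barrier. The path started from a single initial conformer. The second minimum sits 2.2 kcal/mol above the first. That end form sits behind a return barrier of 5.1 kcal/mol. The potential was built to copy ωB97M-V in def2-TZVPD. The forecast of 9.5 kcal/mol for the barrier proved 2.2 kcal/mol too high. The guess for the end minus the start, 5.0 kcal/mol, lay 2.8 kcal/mol too high. The opposite chair lies beyond this step and was left out.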